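The bonds to be made and changed can be read off the reaction as drawn, `c1ccc([C:9]#[N+:5][CH2-:4])cc1.CO[CH:1]=[CH2:8]>>CO[C@H:1]1[CH2:4][N:5]=[C:9](c2ccccc2)[CH2:8]1`: C9-C8 forms, C4-C1 forms, and C8-C1 drops to a single bond. As drawn, from left to right, this step is a 1,3-dipolar cycloaddition of a nitrile ylide to an alkene. The ylide `c1ccc([C:9]#[N+:5][CH2-:4])cc1` is a chain of three atoms, C9, N5 and C4. C9 carries the phenyl group and a triple bond to N5, N5 bears the formal positive charge, and C4 is a methylene carbon with the formal negative charge. The alkene `CO[CH:1]=[CH2:8]` has a methoxy group and one hydrogen on C1, and its other end, C8, is a methylene carbon. The carbanionic end C4 joins the methoxy-bearing C1, and the phenyl-bearing C9 joins C8. The product `CO[C@H:1]1[CH2:4][N:5]=[C:9](c2ccccc2)[CH2:8]1` holds a new five-membered ring with one nitrogen atom, closed by the two new carbon-carbon bonds. In it, N5 and C9 are joined by a double bond and the formal charges are gone. C9 bears the phenyl group, C4 and C8 are ring methylene groups, and C1 is a stereocentre with the methoxy group and one hydrogen.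

Electronic energies in the gas phase, barriers from the separated molecules; both levels on geometries from B3LYP-D3(BJ)/def2-SVP. 8.1 kcal/mol at B3LYP-D3(BJ)/def2-SVP, 9.9 kcal/mol at B3LYP-D3(BJ)/def2-TZVP: this step's barrier moves by +1.8 kcal/mol between the two. In its class, 105 steps computed alike, the same change comes to +1.8 kcal/mol in the median and to between +1.4 kcal/mol and +2.2 kcal/mol in eight of ten: this step lies inside that span. For a next step of this class computed alike, add the class's median to its barrier at B3LYP-D3(BJ)/def2-SVP and allow 0.4 kcal/mol either way for the barrier at B3LYP-D3(BJ)/def2-TZVP: it held in eight of ten or more of these steps. If nothing is added, this step's barrier at B3LYP-D3(BJ)/def2-SVP is 1.8 kcal/mol off the one at B3LYP-D3(BJ)/def2-TZVP; once the median is added the distance is 0.0 kcal/mol (the sum: 9.9 kcal/mol): within the allowance. The 105 steps counted do not include this step.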